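Question: which bonds change in this step, how far does its barrier differ between two kinds of calculation, and what does that give for a next step of its class? In `CC(C)(CC#N)[C:3]#[CH:2].C[S:9][OH:7]>>CC(C)(CC#N)/[CH:3]=[CH:2]/[S@@:9](C)=[O:7]`, the alkyne carbon C3 carries a quaternary carbon with two methyl groups and a cyanomethyl group, while the alkyne carbon C2 carries one hydrogen. As drawn, from left to right, this step is a syn addition of a sulfenic acid to an alkyne over five centres, giving the vinyl sulfoxide. The partner of the alkyne has a methyl group and a hydroxyl group on S9, and that hydroxyl group consists of O7 and H7. Two bonds form: C2-S9 joins the sulfur to the terminal alkyne carbon, and C3-H7 puts the hydrogen on the inner alkyne carbon. One bond breaks, O7-H7. In the product, C3-C2 is a double bond with the quaternary carbon and S9 trans across it, and H7 and S9 stand cis. O7 is drawn doubly bonded to S9, which is drawn with a defined configuration.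

On geometries from B3LYP-D3(BJ)/def2-SVP throughout: electronic energies in the gas phase, with barriers from the separated molecules. This step's barrier reads 8.6 kcal/mol at B3LYP-D3(BJ)/def2-SVP and 10.3 kcal/mol at B3LYP-D3(BJ)/def2-TZVP, a move by +1.7 kcal/mol. Its class, 338 steps computed alike, has a median of +1.7 kcal/mol for that change, with eight of ten from +1.2 kcal/mol to +2.8 kcal/mol: this step lies inside that span. The B3LYP-D3(BJ)/def2-TZVP barrier of a next step computed alike is estimated from its B3LYP-D3(BJ)/def2-SVP barrier by adding the class's median, and 1.1 kcal/mol is the allowance: in eight of ten cases or more a counted step stayed within the allowance. Taken as it is, this step's barrier at B3LYP-D3(BJ)/def2-SVP misses the one at B3LYP-D3(BJ)/def2-TZVP by 1.7 kcal/mol; after the median is added the sum, 10.3 kcal/mol, stands 0.0 kcal/mol away, within the allowance. The 338 steps counted include this step.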